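Bonds to make and break in `CO[C:7](=O)[C@@:3]1(C)[CH:2]=[CH:1][C:4](c2ncco2)=[CH:5]1>>CO[C:7](=O)[C@@H:2]1[C:3](C)=[CH:5][C:4](c2ncco2)=[CH:1]1`: C7-C2 forms and C7-C3 breaks. The step drawn here, read from left to right, is a [1,5]-sigmatropic shift of an acyl group around a cyclopentadiene ring.

Start with the reactant. The ring is a five-membered carbocycle made of C1, C2, C3, C4 and C5. C3 is its saturated carbon and a quaternary stereocentre, with four carbon neighbours: C2 and C5 in the ring, a methyl carbon, and C7. C7 is the carbonyl carbon of a methyl ester, so it carries a doubly bonded oxygen and a methoxy oxygen, and that pair travels with it. The two ring double bonds join C2 to C1 and C4 to C5. C1, C2 and C5 each carry one hydrogen. C4 carries an oxazole ring, attached through the oxazole carbon that sits between the ring nitrogen and the ring oxygen.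

Now the account of the change. C7 starts on C3 and ends on C2, and these two carbons are direct ring neighbours. So the ester group goes from one ring atom to the adjacent one, and the five-membered ring stays intact. Because the saturated position moves, the ring's double bonds have to reorganise too. C3-C5 rises to a double bond, and C1-C4 rises to a double bond. C2-C1 drops to a single bond, and C4-C5 drops to a single bond.

Next, what sits on the reacting atoms. The departure point, C3, bears the methyl group, and it keeps that group throughout. In the product C3 has no ester and no hydrogen, and it is a ring alkene carbon with the methyl group on it. The arrival point, C2, bears a hydrogen, and it keeps that too. In the product C2 is the saturated ring carbon and the new stereocentre, holding the hydrogen and the ester group. The oxazole stays on C4, which is bonded to neither C2 nor C3. C4 is linked to C3 through C5 and to C2 through C1, and it is the ring atom opposite the pair of reacting carbons.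

How far a bond has come means the share that it has made of its change in Wiberg bond order between the path's two ends; energies are electronic, at B3LYP-D3(BJ)/def2-SVP, in the gas phase, counted from the minimum at the reactant end of the path. This step's barrier is 27.7 kcal/mol and its reaction energy -4.5 kcal/mol. At the saddle point C7-C2 measures 1.91 Å (bond order 0.41) and C7-C3 measures 1.91 Å (bond order 0.42). There the two forming and breaking bonds have come 49% of their way on the mean; in its class, 184 steps computed alike, the median is 49% and eight of ten lie between 48% and 52%: this step lies at that median. Up to a reaction energy of -2.7 kcal/mol, their median, these steps make up the half with the lower reaction energies, with saddle points at a median of 49%; the other half at 50%: within a point of each other: in this class the two halves do not part; this step is of the half with the lower reaction energies. Over 167 classes computed alike the classes' saddle points lie at a median of 26% in the most downhill third of the classes, by their median reaction energies (-107.9 kcal/mol to -35.0 kcal/mol), of 39% in the middle third and of 51% in the third at the uphill end (-7.8 kcal/mol to +38.4 kcal/mol); this step's class, at -2.7 kcal/mol, stands in the last third; for related steps textbooks know this direction, the more downhill the earlier the saddle point, as the Hammond postulate. Eight of ten or more of the steps of this step's class keep within 3 points of its median; allow for as much on a next step of the class.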